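The question: what happens along the path of the step `NC([CH:4]=[O:9])[C:7](O)([OH:5])[CH2:8]O>>NC([CH:4]([OH:9])[CH2:8]O)[C:7](O)=[O:5]`, and how high is its barrier?

C7 carries two hydroxyl groups, one of them O5-H5, and the hydroxymethyl carbon C8. C4 is an aldehyde carbon, double-bonded to O9. C4 and C7 sit on the same carbon, which also bears the amino group. Comparing the two sides, C4-C8 and O9-H5 form while C8-C7 and O5-H5 break. C7-O5 rises to a double bond and C4-O9 drops to a single bond. C7 ends as a carboxylic acid carbon and C4 as a secondary alcohol carbon. The reacting atoms O5, H5, O9, C4, C8 and C7 form a ring of six atoms at the transition state.

The forecaster reasoned that C8-C7 would have to break while C4-C8 formed at a carbonyl carbon. The forecaster judged that this would set the height of the barrier. The forecaster pictured H5 drifting toward O9 and O5 taking on alkoxide character. It reasoned that this would weaken C8-C7 and turn C7 toward a carbonyl. Proton motion should then run ahead of the carbon shift, so O9-H5 would change before C8-C7. The forecaster expected two phases, the proton transfer and then the carbon shift. The carbon shift should reach the transition state before its midpoint, while the proton should be largely across. The forecaster concluded that the transition state would be central.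

Two conventions apply to the numbers. Unless something else is named, an energy here is an electronic energy at B3LYP-D3(BJ)/def2-SVP in the gas phase, and a barrier is counted from the minimum at the reactant end of the path. Further, the charges are IAO charges and the bond orders are of Wiberg's kind, in the IAO basis.

The atoms to watch on the way are C8 and H5: at 2% of the stretch of the path in which the bonds change the electronic energy at B3LYP-D3(BJ)/def2-SVP in the gas phase is 25.4 kcal/mol above the minimum at the reactant end of the path, with C4-C8 at 2.52 Å (bond order 0.02), O9-H5 at 1.78 Å (0.09), C8-C7 at 1.81 Å (0.82), O5-H5 at 0.98 Å (0.78).

Where does the transition state lie? The transition state lies at 36% of the stretch of the path in which the bonds change. For its position, the blind forecast that the transition state would be central does not hold: the four forming and breaking bonds have made 36% of their change in bond order at the transition state, on average: by that measure (under 40% early, over 60% late) it is early; where it lies on the way, in per cent of the stretch, is another measure.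

For the height of that saddle point, the calculation gives a barrier in electronic energy above the minimum at the reactant end of the path at ωB97M-V/def2-TZVP//B3LYP-D3(BJ)/def2-SVP in the gas phase that comes to 63.0 kcal/mol. Beside it stands a barrier in electronic energy above the minimum at the reactant end of the path at B3LYP-D3(BJ)/def2-SVP in the gas phase that comes to 54.3 kcal/mol. The blind forecast of 34.0 kcal/mol for the barrier in electronic energy above the minimum at the reactant end of the path at B3LYP-D3(BJ)/def2-SVP in the gas phase came out 20.3 kcal/mol too low.

Do the bonds change together or one after the other? Along the path O5-H5 lags behind C8-C7. As for the two bonds at H5, along the path O5-H5 and O9-H5 change together. Concerning the sequence, the blind forecast that O9-H5 would change before C8-C7 along the path does not hold: along the path C8-C7 changes before O9-H5. The forecast that the path would run in two stages does not hold: the path runs in one stage.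

Turn now to C4-C8 and C8-C7 once more: at 100% of the stretch of the path in which the bonds change the electronic energy at B3LYP-D3(BJ)/def2-SVP in the gas phase is 6.8 kcal/mol below the minimum at the reactant end of the path, with C4-C8 at 1.60 Å (bond order 0.95), O9-H5 at 0.98 Å (0.78), C8-C7 at 2.66 Å (0.00), O5-H5 at 1.80 Å (0.08). At 100% of that stretch the path is not yet at its end: the energy there lies 8.1 kcal/mol above the minimum at the product end of the path. The step comes with a reaction energy in electronic energy between the minima at the two ends of the path at B3LYP-D3(BJ)/def2-SVP in the gas phase that comes to -14.9 kcal/mol.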